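In `Cl[C:9]#[N+:4][O-:3].COC[C:7](C(C)(C)C)=[S:5]>>COC[C@:7]1(C(C)(C)C)[O:3][N:4]=[C:9](Cl)[S:5]1`, two bonds have to be made, C9-S5 and O3-C7, and no bond has to break. The step drawn here, read from left to right, is a 1,3-dipolar cycloaddition of a nitrile oxide to a thiocarbonyl group. Partner A is `[O-:3][N+:4]#[C:9]Cl`, which bears O3, N4 and C9, and partner B is `COC[C:7](=[S:5])C(C)(C)C`, which bears S5 and C7. Each new bond joins an end of partner A to an end of partner B: C9 to S5, and O3 to C7. In partner A, N4 stands between O3 and C9; it bears a formal positive charge and O3 a formal negative one, and neither charge remains in the product. S5-C7 drops to a single bond, C9-N4 is drawn triple on the left and double on the right, and O3-N4 is drawn single on both sides. Besides S5, C7 carries a tert-butyl group and a methoxymethyl group; C9 carries chlorine. In the product, C7, O3, N4, C9 and S5 make up a five-membered ring.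

Does the path pass through an intermediate? Which of the two new bonds has come further at the transition state? Which partner gives electrons to the other, and what does it cost to bend each into shape?

The path has a single stage, and its saddle point has a single imaginary frequency of 226i cm-1. The transition state shows lengths of 2.55 Å for C9-S5 and 2.48 Å for O3-C7 at the transition state. The optimised product has C9-S5 measuring 1.76 Å at the product end of the path and O3-C7 measuring 1.46 Å. Bond orders are Wiberg bond orders in the IAO basis and charges are IAO charges, at B3LYP-D3(BJ)/def2-SVP. On that measure, the bond order of C9-S5 at the transition state, 0.20, and that of O3-C7, 0.15, are about the same. C9-S5 stands at 19% of its change in bond order at the transition state, and O3-C7 stands at 16% of its change in bond order. At the transition state, C9-S5 and O3-C7 are about equally far along, and this is an early transition state. Among the bonds already present, the transition state has a bond order of 2.12 for C9-N4 at the transition state, a bond order of 1.65 for S5-C7 and a bond order of 1.41 for O3-N4.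

The question of electrons goes to the frontier orbitals of the two partners. The gap from the HOMO of partner A to the LUMO of partner B at B3LYP-D3(BJ)/def2-SVP, 5.0 eV, is smaller than the gap from the HOMO of partner B to the LUMO of partner A at B3LYP-D3(BJ)/def2-SVP, 5.6 eV. Turning to the partners as wholes, the calculation places a net charge of 0.02 e on partner A at the transition state and a net charge of -0.02 e on partner B at the transition state.

Next comes the cost of bending. The setting, unless another is named: electronic energy, ωB97M-V/def2-TZVP//B3LYP-D3(BJ)/def2-SVP, the gas phase, with a barrier measured from the complex of the two partners. The electronic distortion energy of partner B at B3LYP-D3(BJ)/def2-SVP in the gas phase, 1.6 kcal/mol, is smaller than that of partner A, 7.7 kcal/mol. Against this cost stands an electronic interaction energy of -14.3 kcal/mol between the two distorted partners at the transition state at B3LYP-D3(BJ)/def2-SVP in the gas phase.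

How high is the climb, and where does the step end? The calculation gives a barrier of 5.6 kcal/mol at ωB97M-V/def2-TZVP//B3LYP-D3(BJ)/def2-SVP in the gas phase, in electronic energy, above the complex of the two partners. The step ends, in the calculation, with a -51.2 kcal/mol reaction energy at ωB97M-V/def2-TZVP//B3LYP-D3(BJ)/def2-SVP in the gas phase, in electronic energy, between the minima at the two ends of the path.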